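The diene `[CH2:2]=[CH:9][C:8](=[CH2:5])C(C)(C)C` carries a tert-butyl group on the inner carbon C8, which is joined to the methylene end C5 on one side and to C9 on the other; C9 in turn bears the second methylene end, C2. In the partner `[CH2:4]=[CH:6][N+](=O)[O-]` the nitro group sits on C6, and C4 is an unsubstituted methylene end. Two bonds form, C2-C4 and C5-C6. C2-C9, C8-C5 and C4-C6 each drop to a single bond, while C9-C8 rises to a double bond. The product `CC(C)(C)[C:8]1=[CH:9][CH2:2][CH2:4][C@@H:6]([N+](=O)[O-])[CH2:5]1` is a cyclohexene with the nitro group on C6, and C6 is joined to C8 through C5. At the transition state the reacting atoms form a ring of six atoms, and the approach is endo.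

The forecaster reasoned that the nitro group makes C4 and C6 poor in electrons. It reasoned that the alkyl group on C8 enriches the diene, so that the pairing should bring the barrier under that of two plain hydrocarbons. The forecaster judged that a group on an inner diene carbon would do next to nothing to block the approach. For the reaction energy the forecaster argued from the exchange of two pi bonds for two sigma bonds, which should release much energy. It expected a small deduction for the lost conjugation of the nitro group with its alkene.

A convention comes before any energy: what follows is electronic energy at ωB97M-V/def2-TZVP on geometries from B3LYP-D3(BJ)/def2-SVP in the gas phase wherever nothing else is named, with each barrier counted from the separated molecules. With that fixed, the saddle point stands at a 12.4 kcal/mol barrier in electronic energy above the separated molecules at ωB97M-V/def2-TZVP//B3LYP-D3(BJ)/def2-SVP in the gas phase. The blind forecast of 14.0 kcal/mol for the barrier in electronic energy above the separated molecules at ωB97M-V/def2-TZVP//B3LYP-D3(BJ)/def2-SVP in the gas phase lies 1.6 kcal/mol over the calculated value and counts as a hit. The cyclohexene side of the step closes with a reaction energy in electronic energy between the separate, relaxed molecules of the two sides at ωB97M-V/def2-TZVP//B3LYP-D3(BJ)/def2-SVP in the gas phase that comes to -54.2 kcal/mol. On the energy released, the blind forecast of -40.0 kcal/mol for the reaction energy in electronic energy between the separate, relaxed molecules of the two sides at ωB97M-V/def2-TZVP//B3LYP-D3(BJ)/def2-SVP in the gas phase lies 14.2 kcal/mol over the calculated value.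

The same saddle point can also be counted from another zero. The two partners form a complex on their way to it, and from there the calculation finds a 17.8 kcal/mol barrier in electronic energy above the complex of the two partners at ωB97M-V/def2-TZVP//B3LYP-D3(BJ)/def2-SVP in the gas phase. At the level of the geometries, counted from the complex of the two partners the barrier in electronic energy at B3LYP-D3(BJ)/def2-SVP in the gas phase is 8.6 kcal/mol higher than counted from the separated molecules. The depth of the complex is no sharp number here: in a double-zeta basis close partners borrow each other's basis functions, and that lowers both the complex and the transition state by a few kcal/mol against the separated molecules.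

Next comes the level of theory, on unchanged geometries: the barrier in electronic energy above the separated molecules in the gas phase, always with the saddle point and the minima on both sides as optimised at B3LYP-D3(BJ)/def2-SVP, comes to 2.7 kcal/mol at B3LYP-D3(BJ)/def2-SVP, 1.5 kcal/mol at PBE0-D3(BJ)/def2-SVP, 6.0 kcal/mol at PBE0-D3(BJ)/def2-TZVP and 12.4 kcal/mol at ωB97M-V/def2-TZVP. Two shifts against the geometry's own level can be quoted. Set against B3LYP-D3(BJ)/def2-SVP, PBE0-D3(BJ)/def2-SVP//B3LYP-D3(BJ)/def2-SVP lowers the barrier, counted from the separated molecules, by 1.2 kcal/mol, both in electronic energy in the gas phase. Set against B3LYP-D3(BJ)/def2-SVP, PBE0-D3(BJ)/def2-TZVP//B3LYP-D3(BJ)/def2-SVP raises the barrier, counted from the separated molecules, by 3.3 kcal/mol, both in electronic energy in the gas phase. The medium is varied last. Going from the gas phase to a conductor-like polarizable continuum model of toluene at B3LYP-D3(BJ)/def2-SVP, in electronic energy, moves the barrier, counted from the separated molecules, by 0.1 kcal/mol, which counts as about the same. Going from the gas phase to a conductor-like polarizable continuum model of acetonitrile at B3LYP-D3(BJ)/def2-SVP, in electronic energy, moves the barrier, counted from the separated molecules, by 0.0 kcal/mol, which counts as about the same.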